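Bonds to make and break in `N/[N:3]=[C:6](/N)[CH2:4][CH:7]=O>>N[N:3]1[C@@:6](N)([CH:7]=O)[CH2:4]1`: C6-C7 and C4-N3 form, C4-C7 breaks. In this step a carbon-carbon bond forms, a carbon-nitrogen bond forms, a carbon-carbon bond breaks and a carbon-nitrogen double bond becomes a single bond; the steps of its class, steps that start from one molecule, taken from a public data set and computed anew, all share this pattern of bonds between the same elements. The sorting looks at the changing bonds and at which of them share an atom, at nothing beyond in the molecule; the members hold up to 10 non-hydrogen atoms. The reactant is an open chain with no ring, and the reacting atoms run along it as N3, C6, C4, C7. N3 carries an amino group and is double-bonded to C6. C6 carries a second amino group and is bonded to the methylene carbon C4. C4 is the link between C6 and C7. C7 is the aldehyde carbon, with one hydrogen and a double bond to oxygen. In the step, C6-N3 drops to a single bond. Breaking C4-C7 takes the aldehyde carbon off the methylene, and forming C6-C7 puts it on C6, the neighbouring carbon in the chain. At the saddle point, C6, C7, C4 and N3 form a ring of four atoms. New in the product is a three-membered ring of N3, C6 and C4, closed by C4-N3. N3 now bears its amino group and two ring bonds. C6 is now a stereocentre, bearing an amino group, the aldehyde group and two ring bonds. C4 is a ring methylene between C6 and N3. B3LYP-D3(BJ)/def2-SVP, gas phase, for energies, geometries and harmonic frequencies alike; in this class one molecule passes through the saddle point, and both barriers count from the minimum at the reactant end of the path. At absolute zero the vibrations still hold energy, the zero-point energy; its change up to the saddle point corrects the electronic barrier. This step's barrier goes from 83.4 kcal/mol in electronic energy to 81.2 kcal/mol with zero-point energy: by -2.2 kcal/mol. -2.4 kcal/mol is the median correction over 99 of the class's steps, and -3.3 kcal/mol to -1.5 kcal/mol holds four in five of them; the step told here lies inside that range. On a further step of the class take 2.4 kcal/mol off the electronic barrier and keep a margin of 0.9 kcal/mol: that held in at least four of five counted steps. Here: 83.4 kcal/mol less 2.4 kcal/mol leaves 81.0 kcal/mol, against 81.2 kcal/mol computed: 0.2 kcal/mol apart, inside the margin.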